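`COC[C:5]1=[CH:9][CH:6]=[CH:3][C@H:8]1[B:7](OC)OC`

A boron bearing two methoxy groups sits on C8, the one saturated carbon of a five-membered ring, and the neighbouring ring carbon C5 carries a methoxymethyl group: `COC[C:5]1=[CH:9][CH:6]=[CH:3][C@H:8]1[B:7](OC)OC>>COC[C:5]1=[CH:8][C@H:3]([B:7](OC)OC)[CH:6]=[CH:9]1`. The other ring neighbour of C8 is C3, which is doubly bonded to C6, while C5 is doubly bonded to C9. On the right-hand side the boron stands on C3, and C8 is doubly bonded to C5.

As drawn, from left to right, this step is a [1,5]-sigmatropic shift of a boryl group around a cyclopentadiene ring.

Reading the two drawings against each other, B7-C8 breaks and B7-C3 forms in the same step. C8-C5 rises to a double bond and C6-C9 rises to a double bond. C3-C6 drops to a single bond and C9-C5 drops to a single bond.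

What would a chemist expect from these structures alone? The forecaster pictured boron using its empty orbital to slide from C8 to C3 while touching both carbons at once. It reasoned that the two methoxy groups would feed lone-pair density into that orbital and weaken the bridging contact. It expected this to raise the barrier over that of a boron bearing only alkyl groups. The forecaster judged both isomers nearly equal in energy because each was a conjugated diene with boron on a saturated carbon. It reasoned that boron on C3 would sit one carbon further from the methoxymethyl group and relieve a small contact. It therefore expected the step to run downhill.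

On to the calculation. What follows is electronic energy at ωB97M-V/def2-TZVP on geometries from B3LYP-D3(BJ)/def2-SVP in the gas phase wherever nothing else is named, with each barrier counted from the reactant at its lowest located minimum. For this shift of boron around the ring, the calculation arrives at a barrier of 16.9 kcal/mol in electronic energy above the reactant at its lowest located minimum at ωB97M-V/def2-TZVP//B3LYP-D3(BJ)/def2-SVP in the gas phase. The blind forecast of 21.0 kcal/mol for the barrier in electronic energy above the reactant at its lowest located minimum at ωB97M-V/def2-TZVP//B3LYP-D3(BJ)/def2-SVP in the gas phase was 4.1 kcal/mol too high.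

Now for other levels of theory: on the geometries optimised at B3LYP-D3(BJ)/def2-SVP, the saddle point's and those of the minima on both sides, the barrier in electronic energy above the reactant at its lowest located minimum in the gas phase comes to 17.8 kcal/mol at B3LYP-D3(BJ)/def2-SVP, 18.2 kcal/mol at B3LYP/6-31G(d), 18.0 kcal/mol at B3LYP-D3(BJ)/def2-TZVP, 15.4 kcal/mol at M06-2X/def2-TZVP and 16.9 kcal/mol at ωB97M-V/def2-TZVP. Against the level that produced the geometries, in electronic energy in the gas phase, the change from B3LYP-D3(BJ)/def2-SVP to B3LYP/6-31G(d)//B3LYP-D3(BJ)/def2-SVP moves the barrier, counted from the reactant at its lowest located minimum, by 0.4 kcal/mol, which counts as about the same. Likewise, in electronic energy in the gas phase, the change from B3LYP-D3(BJ)/def2-SVP to B3LYP-D3(BJ)/def2-TZVP//B3LYP-D3(BJ)/def2-SVP moves the barrier, counted from the reactant at its lowest located minimum, by 0.2 kcal/mol, which counts as about the same. In the third comparison, in electronic energy in the gas phase, the change from B3LYP-D3(BJ)/def2-SVP to M06-2X/def2-TZVP//B3LYP-D3(BJ)/def2-SVP lowers the barrier, counted from the reactant at its lowest located minimum, by 2.4 kcal/mol.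

Where does the step lead? The path ends with a 3.4 kcal/mol reaction energy in electronic energy between the minima at the two ends of the path at ωB97M-V/def2-TZVP//B3LYP-D3(BJ)/def2-SVP in the gas phase. The geometry's level gives a 5.1 kcal/mol reaction energy in electronic energy between the minima at the two ends of the path at B3LYP-D3(BJ)/def2-SVP in the gas phase. The two isomers show a 3.0 kcal/mol reaction energy in electronic energy between the separate, relaxed molecules of the two sides at ωB97M-V/def2-TZVP//B3LYP-D3(BJ)/def2-SVP in the gas phase. The blind forecast of -1.0 kcal/mol for the reaction energy in electronic energy between the separate, relaxed molecules of the two sides at ωB97M-V/def2-TZVP//B3LYP-D3(BJ)/def2-SVP in the gas phase was 4.0 kcal/mol too low.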